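`COC(=O)[C@H:2]1[CH2:5][C@@H:9]2[CH:3]=[CH:4][C@H:1]1[CH:7]=[CH:11]2>>COC(=O)[CH:2]=[CH2:5].[cH:9]1[cH:3][cH:4][cH:1][cH:7][cH:11]1`

`O=C(C(F)(F)F)[C@@H:2]1[CH2:5][C@@H:9]2[CH:3]=[CH:4][C@H:1]1[CH:7]=[CH:11]2>>O=C(C(F)(F)F)[CH:2]=[CH2:5].[cH:9]1[cH:3][cH:4][cH:1][cH:7][cH:11]1`

Each of the two reactions drawn here, read from left to right, is a retro-Diels-Alder loss of an alkene from a bicyclooctadiene to an arene.

The two reactants differ at one place, the group on C2: the methoxycarbonyl member has there a carbonyl carbon bearing a methoxy group, the trifluoroacetyl member a carbonyl carbon bearing a trifluoromethyl group. The rest of the drawing is common to both. Each reactant is a bicyclooctadiene whose bridgeheads, C1 and C9, are joined by three two-carbon bridges. One bridge runs through C3 and C4, which share a double bond; another runs through C7 and C11, which also share a double bond; the third is saturated, with C2 bearing the group and C5 a methylene. In both members the same two bonds break, C9-C5 and C1-C2, and the saturated bridge leaves the skeleton. No new bond joins atoms that were apart. C2-C5 rises to a double bond. The varied group sits directly on C2, an atom that loses a bond and stands at one end of the new double bond; C5 carries no group. The carbons C1, C3, C4, C7, C9 and C11 stay in one ring and end as benzene. The other product is the departing alkene: methyl acrylate from the methoxycarbonyl member and, from the trifluoroacetyl member, the vinyl ketone bearing the trifluoromethyl group.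

Two barriers that lie 1.0 kcal/mol or less apart count as too close to call; no structure is optimised anew for the other kind of energy: geometries and harmonic frequencies are those of B3LYP-D3(BJ)/def2-SVP; either member's barrier starts from the reactant at its lowest located minimum; all barriers here come from one level, B3LYP-D3(BJ)/def2-SVP, in the gas phase; 298.15 K and 1 atm, ideal gas, are the conditions of the free energies.

In electronic energy, the methoxycarbonyl member has a barrier of 22.6 kcal/mol and the trifluoroacetyl member one of 18.2 kcal/mol; between the two lies a gap of 4.4 kcal/mol, the trifluoroacetyl member being the lower.

The barriers in free energy are 20.3 kcal/mol for the methoxycarbonyl member and 16.0 kcal/mol for the trifluoroacetyl member; between the two lies a gap of 4.3 kcal/mol, the trifluoroacetyl member being the lower.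

The change from electronic energy to free energy moves the methoxycarbonyl member's barrier by -2.3 kcal/mol and the trifluoroacetyl member's by -2.2 kcal/mol; the gap, the trifluoroacetyl member's barrier less the methoxycarbonyl member's, goes from -4.4 kcal/mol to -4.3 kcal/mol: a move of 0.1 kcal/mol.

For the 130 pairs counted in this class, which 110 reactions make up, by size, the median move is 2.9 kcal/mol for a barrier and 0.2 kcal/mol for a gap, and eight gaps of ten move by 0.6 kcal/mol or less; 61 of the pairs have a gap that is called in electronic energy: in free energy the order is kept in 60 of these, turned round in none and too close to call in 1; this pair is one of those counted.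

Where a further pair of the class comes in, the gap in electronic energy stands for the gap in free energy, give or take 0.6 kcal/mol in eight cases of ten; the barriers themselves move at least twice as far: 2.9 kcal/mol in the median against 0.2 kcal/mol; none of these numbers says how accurate the harmonic treatment is.

This pair's gap moves by 0.1 kcal/mol, within the allowance of 0.6 kcal/mol; and the order stands: the lower barrier is the trifluoroacetyl member's in electronic energy and in free energy.

How often such an estimate holds was counted on some computed cases of the class; for further cases it may hold less often.

Outside that comparison, on the same geometries, the more reliable ωB97M-V/def2-TZVP gives electronic barriers of 30.0 kcal/mol for the methoxycarbonyl member and 26.8 kcal/mol for the trifluoroacetyl member.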